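Start with what the drawing itself shows: `CO[C:8]1=[CH:2][CH:1]=[CH:4]C1.COC(=O)C[CH:7]=[O:9]>>COC(=O)C[C@@H:7]1[C@@:8]2(OC)C[C@H:4]([CH:1]=[CH:2]2)[O:9]1`. The left-hand molecule is a five-membered ring in which C8-C2 and C1-C4 are drawn double, and a ring methylene links C4 to C8. A methoxy group sits on C8, whereas C4 carries a hydrogen. In the right-hand molecule C7 is an aldehyde carbon, with C7-O9 drawn double, and it bears a methylene joined to a methyl ester group. What has to change? Two bonds form, C8-C7 and C4-O9. C8-C2, C1-C4 and C7-O9 each drop to a single bond, and C2-C1 rises to a double bond.

The step drawn here, read from left to right, is a hetero-Diels-Alder reaction of a diene with a heterodienophile.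

At the saddle point the reacting atoms form a ring of six atoms, in the endo shape. How high does that saddle point stand, and what exactly is being asked by that question? From which starting point does the count run, with which method, in which surroundings? A convention has to be fixed before any figure can mean anything: what follows is electronic energy at ωB97M-V/def2-TZVP on geometries from B3LYP-D3(BJ)/def2-SVP in the gas phase, with each barrier counted from the separated molecules, wherever nothing else is named. On that footing the step has a barrier that comes to 21.5 kcal/mol in electronic energy above the separated molecules at ωB97M-V/def2-TZVP//B3LYP-D3(BJ)/def2-SVP in the gas phase.

A sceptic asks next about the starting point. The two partners also form a complex, a minimum at the reactant end of the path. The same saddle point also carries a barrier that comes to 28.0 kcal/mol in electronic energy above the complex of the two partners at ωB97M-V/def2-TZVP//B3LYP-D3(BJ)/def2-SVP in the gas phase. How far apart do these two zeros lie on the level that built the geometries? Counted from the complex of the two partners the barrier in electronic energy at B3LYP-D3(BJ)/def2-SVP in the gas phase is 9.2 kcal/mol higher than counted from the separated molecules. One caution: in a basis of this size each partner borrows the other's basis functions once the two are close, which lowers the complex and the transition state by a few kcal/mol against the separated molecules (basis-set superposition).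

Now the method: what happens to the figure when the structures stay fixed and the energy is evaluated anew? One set of structures, the saddle point and the minima on both sides as optimised at B3LYP-D3(BJ)/def2-SVP, gives a barrier in electronic energy above the separated molecules in the gas phase of 16.4 kcal/mol at B3LYP-D3(BJ)/def2-SVP, 14.0 kcal/mol at PBE0-D3(BJ)/def2-SVP, 22.6 kcal/mol at ωB97X-D/6-311+G(d,p), 19.6 kcal/mol at ωB97X-D/def2-SVP and 21.5 kcal/mol at ωB97M-V/def2-TZVP. Each departure from the geometry's own level can be stated separately. To begin with, from B3LYP-D3(BJ)/def2-SVP to PBE0-D3(BJ)/def2-SVP//B3LYP-D3(BJ)/def2-SVP the barrier, counted from the separated molecules, falls by 2.4 kcal/mol; both barriers are in electronic energy in the gas phase. The next comparison runs the same way: from B3LYP-D3(BJ)/def2-SVP to ωB97X-D/def2-SVP//B3LYP-D3(BJ)/def2-SVP the barrier, counted from the separated molecules, rises by 3.2 kcal/mol; both barriers are in electronic energy in the gas phase. The third remains: from B3LYP-D3(BJ)/def2-SVP to ωB97X-D/6-311+G(d,p)//B3LYP-D3(BJ)/def2-SVP the barrier, counted from the separated molecules, rises by 6.2 kcal/mol; both barriers are in electronic energy in the gas phase.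

What remains to be known about the surroundings? Two continuum models, each applied to two solvents, answer that. For the first solvent, going from the gas phase to a conductor-like polarizable continuum model of acetonitrile at B3LYP-D3(BJ)/def2-SVP, in electronic energy, raises the barrier, counted from the separated molecules, by 1.4 kcal/mol. With the second model of that solvent, going from the gas phase to the SMD (solvation model based on density) continuum model of acetonitrile at B3LYP-D3(BJ)/def2-SVP, in electronic energy, raises the barrier, counted from the separated molecules, by 2.9 kcal/mol. For the other solvent, going from the gas phase to a conductor-like polarizable continuum model of toluene at B3LYP-D3(BJ)/def2-SVP, in electronic energy, moves the barrier, counted from the separated molecules, by 0.8 kcal/mol: the two values count as about the same. With its second model, going from the gas phase to the SMD (solvation model based on density) continuum model of toluene at B3LYP-D3(BJ)/def2-SVP, in electronic energy, raises the barrier, counted from the separated molecules, by 2.3 kcal/mol.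

One question is left: where does the step lead? The step has a reaction energy of 3.3 kcal/mol in electronic energy between the minima at the two ends of the path at B3LYP-D3(BJ)/def2-SVP in the gas phase. It also has a reaction energy of -1.0 kcal/mol in electronic energy between the minima at the two ends of the path at ωB97M-V/def2-TZVP//B3LYP-D3(BJ)/def2-SVP in the gas phase.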